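Student: When somebody quotes the barrier of this hydrogen shift, which number do they mean?

Tutor: Let us begin with the structures. The reactant `c1cc([C@H:9]2[CH:6]=[CH:3][CH:4]=[CH:8]2)co1` is a five-membered carbon ring with two double bonds, and its one saturated carbon, C9, carries both the hydrogen H9 and a furan ring joined through a ring carbon that is not next to the oxygen. The ring neighbours of C9 are C6 and C8, each the end of a double bond. In the product `c1cc([C:9]2=[CH:6][CH:3]=[CH:4][CH2:8]2)co1` the hydrogen sits on C8. Reading one drawing against the other, H9-C9 breaks and H9-C8 forms. Around the ring the double bonds move along. C9-C6 rises to a double bond and C6-C3 drops to a single bond. C3-C4 rises to a double bond and C4-C8 drops to a single bond. The furan ring stays on C9 and is drawn the same on both sides.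

That is one saddle point. How high does it lie, from which starting point is the height counted, and how does the number respond when the same geometries are evaluated by other methods or placed in a solvent model?

An energy needs a convention, and it is this: what follows is electronic energy at ωB97M-V/def2-TZVP on geometries from B3LYP-D3(BJ)/def2-SVP in the gas phase wherever nothing else is named, with each barrier counted from the reactant at its lowest located minimum. On that footing the hydrogen shift has a barrier of 24.3 kcal/mol in electronic energy above the reactant at its lowest located minimum at ωB97M-V/def2-TZVP//B3LYP-D3(BJ)/def2-SVP in the gas phase.

Now the starting point of the count. Following the path back from the saddle point ends in a minimum of its own. For that starting point the calculation finds a barrier of 23.6 kcal/mol in electronic energy above the minimum at the reactant end of the path at ωB97M-V/def2-TZVP//B3LYP-D3(BJ)/def2-SVP in the gas phase.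

Next, the method. With the saddle point and the minima on both sides kept as optimised at B3LYP-D3(BJ)/def2-SVP, the barrier in electronic energy above the reactant at its lowest located minimum in the gas phase comes to 23.0 kcal/mol at B3LYP-D3(BJ)/def2-SVP, 24.3 kcal/mol at B3LYP-D3(BJ)/def2-TZVP, 23.6 kcal/mol at M06-2X/6-311+G(d,p), 23.0 kcal/mol at ωB97X-D/def2-SVP and 24.3 kcal/mol at ωB97M-V/def2-TZVP. Set against the method of the geometry itself, in electronic energy in the gas phase, the change from B3LYP-D3(BJ)/def2-SVP to B3LYP-D3(BJ)/def2-TZVP//B3LYP-D3(BJ)/def2-SVP raises the barrier, counted from the reactant at its lowest located minimum, by 1.3 kcal/mol. For another functional, in electronic energy in the gas phase, the change from B3LYP-D3(BJ)/def2-SVP to M06-2X/6-311+G(d,p)//B3LYP-D3(BJ)/def2-SVP moves the barrier, counted from the reactant at its lowest located minimum, by 0.6 kcal/mol, which counts as about the same. For a third, in electronic energy in the gas phase, the change from B3LYP-D3(BJ)/def2-SVP to ωB97X-D/def2-SVP//B3LYP-D3(BJ)/def2-SVP moves the barrier, counted from the reactant at its lowest located minimum, by 0.0 kcal/mol, which counts as about the same.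

What remains is the medium. Going from the gas phase to a conductor-like polarizable continuum model of toluene at B3LYP-D3(BJ)/def2-SVP, in electronic energy, moves the barrier, counted from the reactant at its lowest located minimum, by 0.6 kcal/mol, which counts as about the same. With the other model of the same solvent, going from the gas phase to the SMD (solvation model based on density) continuum model of toluene at B3LYP-D3(BJ)/def2-SVP, in electronic energy, moves the barrier, counted from the reactant at its lowest located minimum, by 0.9 kcal/mol, which counts as about the same. For acetonitrile, going from the gas phase to the SMD (solvation model based on density) continuum model of acetonitrile at B3LYP-D3(BJ)/def2-SVP, in electronic energy, lowers the barrier, counted from the reactant at its lowest located minimum, by 1.7 kcal/mol.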